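The bonds to track in `O=[C:2]1[C@H:3]2[CH:11]=[C:4](C(F)(F)F)[C@@H:5]([O:7]1)[C:8](c1ccco1)=[CH:6]2>>O=[C:2]=[O:7].FC(F)(F)[c:4]1[cH:11][cH:3][cH:6][c:8](-c2ccco2)[cH:5]1` are C3-C2 and C5-O7, and both have to break. As drawn, from left to right, this step is a retro-Diels-Alder loss of carbon dioxide from the bicyclic adduct of a 2-pyrone and an alkyne. Left side first: one molecule, a bicyclic lactone. Its six-membered carbon ring holds two carbon-carbon double bonds and is spanned across opposite ring positions by a two-atom bridge, made of one carbonyl carbon and one ring oxygen. By labels, the ring runs C3, C11, C4, C5, C8, C6 and back to C3. C3 and C5 are the bridgeheads, each carrying one hydrogen. C2 is the carbonyl carbon, tied to C3 and to O7, and O7 is tied to C5. The drawn double bonds are C11-C4 and C6-C8. C4 bears the trifluoromethyl group. C8 bears a furyl group, attached through the furan carbon next to the furan oxygen. C11 and C6 carry one hydrogen each. Right side: two molecules. C2 and O7, with the carbonyl oxygen on C2, make up carbon dioxide, and O7-C2 rises to a double bond. Between atoms that are unbonded on the left, the right side has no new bond. The other product is a benzene ring built from the six ring carbons of the reactant. C5 is the ring carbon between C4 and C8, so the trifluoromethyl and furyl groups are meta to each other. C3 and C5 are the only saturated ring carbons on the left; on the right, both belong to the benzene ring. The energies are electronic, in the gas phase; each reaction energy is taken between the separate, relaxed molecules of the two sides; both levels are run on one set of geometries, from B3LYP-D3(BJ)/def2-SVP. This step's reaction energy reads -47.2 kcal/mol at B3LYP-D3(BJ)/def2-SVP and -52.7 kcal/mol at B3LYP-D3(BJ)/def2-TZVP; the shift is -5.5 kcal/mol. For this class (367 counted steps), shifts run from -6.1 kcal/mol to -4.8 kcal/mol in eight cases of ten, with a median of -5.2 kcal/mol; among those counted, this step lies inside that span. As to a further step of the class, take 5.2 kcal/mol off the value at B3LYP-D3(BJ)/def2-SVP, and the result estimates its reaction energy at B3LYP-D3(BJ)/def2-TZVP; the margin is 0.9 kcal/mol, that span's farthest reach from its median; what the margin covers is the shift's spread among the counted steps, not the error of either level. For this step the rule yields -47.2 kcal/mol less 5.2 kcal/mol, that is -52.4 kcal/mol; at B3LYP-D3(BJ)/def2-TZVP the calculation gives -52.7 kcal/mol, 0.3 kcal/mol away, inside the margin. With the geometries unchanged, a better level, ωB97M-V/def2-TZVP, gives this step a reaction energy of -44.2 kcal/mol.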